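Student: How close can someone get to the boat transition state of this rearrangement from the drawn structures alone?

Let us take stock of what the forecaster could see. It had the reactant `Clc1ccc([C:1]([CH2:3][O:5][CH:2]=[CH2:8])=[CH2:9])cc1` and the product `Clc1ccc([C:1](=[CH2:3])[CH2:9][CH2:8][CH:2]=[O:5])cc1`, the list of bonds that change, the method, the medium, and the information that the reacting atoms form a ring of six atoms in a boat shape. It saw no energy, no distance and no bond order of the calculation.

The drawn structures already say what has to happen. O5 links the methylene carbon C3 to the vinyl carbon C2. The chlorophenyl ring stands on C1. In the product the O5-C3 bond is broken, and a new bond C8-C9 is formed. C2-O5 rises to a double bond, and C3-C1 rises to a double bond. C8-C2 drops to a single bond, and C1-C9 drops to a single bond.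

Now to the reasoning. The forecaster reasoned that the aryl ring on the middle allyl carbon would steady the delocalised allyl part at the saddle point. It expected this to bring the barrier down somewhat against an ether without such a ring, and it expected the chlorine to change that only weakly. The forecaster thought that the boat shape would cost extra through eclipsing across the two reacting bonds and through repulsion between the oxygen lone pairs and the vinyl end. The boat barrier should therefore stand above that of a chair, in the forecaster's view. For the geometry, the forecaster judged the carbon-oxygen bond to be the weaker and polarised one, and it expected this bond to be clearly stretched while the new carbon-carbon contact would still be long. The forecaster concluded that the transition state should lie about midway along the path, since it thought neither bond would be near its end value.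

Then the calculation, beginning with geometry. The breaking bond starts with an O5-C3 distance of 1.42 Å at the reactant end of the path, and the optimised saddle point has an O5-C3 distance of 1.94 Å at the transition state. On this length, the forecast of 1.95 Å for O5-C3 is 0.01 Å longer than the calculated value and counts as a hit. The other reacting pair of atoms shows a C8-C9 distance of 2.38 Å, on the way to a C8-C9 distance of 1.54 Å at the product end of the path. The blind forecast of 2.25 Å for C8-C9 at the transition state is 0.13 Å shorter than the calculated value and counts as a hit.

How far have the two bonds come? A convention is needed here: by bond order is meant the Wiberg bond order in the IAO basis, by charge the IAO charge, at B3LYP-D3(BJ)/def2-SVP. Counted that way, O5-C3 has made 56% of its change in bond order at the transition state, and C8-C9 has made 32% of its change in bond order. In the computed bond orders, on average the two forming and breaking bonds stand at 44% of their change in bond order. As to where the saddle point stands on the path, the blind forecast that the transition state would be central holds: the saddle point is central.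

What remains is the height of the climb. For the energies, the level is B3LYP-D3(BJ)/def2-TZVP//B3LYP-D3(BJ)/def2-SVP in the gas phase and the energies are given in electronic energy, unless something else is named; a barrier is counted from the minimum at the reactant end of the path. The boat path of this ether has a barrier in electronic energy above the minimum at the reactant end of the path at B3LYP-D3(BJ)/def2-TZVP//B3LYP-D3(BJ)/def2-SVP in the gas phase that comes to 28.0 kcal/mol. Regarding that height, the blind forecast of 30.5 kcal/mol for the barrier in electronic energy above the minimum at the reactant end of the path at B3LYP-D3(BJ)/def2-TZVP//B3LYP-D3(BJ)/def2-SVP in the gas phase lies 2.5 kcal/mol over the calculated value.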